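`C/[N:7]=[CH:6]/[CH:3]=[C:1]=O`

Which bonds have to be made and which broken between N7, C6, C3 and C1 in `C/[N:7]=[CH:6]/[CH:3]=[C:1]=O>>C[N:7]1[C:1](=O)[CH:3]=[CH:6]1`? What is called its class here: steps of two public data sets, computed anew, whose bonds form, break and change in order between the same elements and in the same pattern as this one's.

What is the reactant? It is an open chain with two functions joined end to end. A methyl group sits on N7, and N7 is doubly bonded to C6, which makes that end an imine. C6 is singly bonded to C3. C3 is doubly bonded to C1, and C1 is doubly bonded to oxygen, which makes the other end a ketene.

What does each reacting atom carry besides its neighbours in the chain? N7 carries the methyl group. C6 carries one hydrogen, and C3 carries one hydrogen. C1 carries the oxygen and has no hydrogen.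

Which bonds change, and how? One bond forms: N7-C1 is the new bond, and it joins the nitrogen to the central carbon of the ketene. No bond breaks outright. C3-C1 drops to a single bond. C6-C3 rises to a double bond. C6-N7 drops to a single bond.

What stays as drawn? The methyl group remains on the nitrogen, each hydrogen remains on its carbon, and the carbon-oxygen double bond appears on both sides of the arrow.

What shape do the reacting atoms take on the path? At the saddle point N7, C6, C3 and C1 form a ring of four atoms.

What is the product? It is a cyclic amide with a ring of four atoms, in which the nitrogen now bears three single bonds and C1 has become a ring carbonyl carbon.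

Geometries from B3LYP-D3(BJ)/def2-SVP; on them electronic energies in the gas phase, barriers from the minimum at the reactant end of the path. This step's barrier is 19.5 kcal/mol at B3LYP/def2-SVP and 19.2 kcal/mol at B3LYP-D3(BJ)/def2-SVP: it moves by -0.3 kcal/mol. That move has a median of -0.1 kcal/mol in its class (261 steps computed alike) and runs from -0.7 kcal/mol to +0.4 kcal/mol in eight of ten: this step lies inside that span. Between B3LYP/def2-SVP and B3LYP-D3(BJ)/def2-SVP the class's median move is small, -0.1 kcal/mol: on a next step of this class computed alike it is the allowance that counts: 0.6 kcal/mol around the barrier at B3LYP/def2-SVP with the median added, as in eight of ten or more of these steps. For this step the sum is 19.4 kcal/mol and the barrier at B3LYP-D3(BJ)/def2-SVP 19.2 kcal/mol: 0.2 kcal/mol apart, within the allowance; taken as it is, the barrier at B3LYP/def2-SVP misses that at B3LYP-D3(BJ)/def2-SVP by 0.3 kcal/mol; this step is one of the 261 steps counted.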